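The propyl member: `CCC[C-:8]([C:3](C)=[CH2:9])[N+:7](C)=[CH2:1]>>CCC[C:8]1=[C:3](C)[CH2:9][CH2:1][N:7]1C`. The 4-bromophenyl member: `C[C:3](=[CH2:9])[C-:8](c1ccc(Br)cc1)[N+:7](C)=[CH2:1]>>C[C:3]1=[C:8](c2ccc(Br)cc2)[N:7](C)[CH2:1][CH2:9]1`. The pair shown is made of two reactions of a single class: each time, from left to right as drawn, a 1,5-electrocyclisation of a C-vinyl azomethine ylide.

One group separates the two structures: the propyl member has a propyl chain on C8, and the 4-bromophenyl member has a 4-bromophenyl ring there. Left-hand side, both members: an open chain with two formal charges, negative on C8 and positive on N7. C8 is bonded to N7 and to C3, N7 has a double bond to the methylene C1, and C3 has a double bond to the methylene C9. The reacting chain therefore runs C1, N7, C8, C3, C9, with a methylene at each end. Right-hand side, both members: a neutral five-membered ring containing one nitrogen. C1-C9 is the new bond, and it closes the ring. C8-C3 rises to a double bond, N7-C1 drops to a single bond, and C3-C9 drops to a single bond. The changed group stands on C8 on each side, so it sits on an atom whose bonds change: on the left-hand side on the negatively charged carbon between N7 and C3, on the right-hand side on a ring carbon bonded to N7 and double-bonded to C3. C1 and C9, the ends of the new bond, are each two bonds away from C8.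

The four numbers rest on the structures optimised at B3LYP-D3(BJ)/def2-SVP; only the level changes; the reaction energies stay electronic and in the gas phase; lower means more negative or less positive, and a lower member is named only where the two differ by more than 1.0 kcal/mol; a reaction energy is, for both members, the difference between the reactant and the product, each at its lowest located minimum, left-hand side subtracted from right-hand side. The reaction energies at M06-2X/def2-TZVP are -48.1 kcal/mol (the propyl member) and -46.9 kcal/mol (the 4-bromophenyl member); the difference comes to 1.2 kcal/mol, and the lower value belongs to the propyl member. The propyl member has a reaction energy of -51.8 kcal/mol at ωB97M-V/def2-TZVP, the 4-bromophenyl member one of -50.9 kcal/mol: a difference of 0.9 kcal/mol, too close to call. On paper, the 4-bromophenyl member's reaction forwards and the propyl member's backwards add up to an exchange, whose energy is the 4-bromophenyl member's reaction energy less the propyl member's. From M06-2X/def2-TZVP to ωB97M-V/def2-TZVP, -3.7 kcal/mol is the shift of the propyl member's reaction energy and -4.0 kcal/mol that of the 4-bromophenyl member's; with its sign, the difference is +1.2 kcal/mol before and +0.9 kcal/mol after the change, 0.3 kcal/mol apart. Within the class (154 counted pairs from 112 reactions), by size, reaction energies shift by 3.7 kcal/mol in the median and differences change by 0.3 kcal/mol; eight in ten differences change by no more than 0.7 kcal/mol; ranking is possible at M06-2X/def2-TZVP for 125 pairs: at ωB97M-V/def2-TZVP the ranking comes out the same in 117, opposite in none, too close to call in 8; this pair was itself counted for the class. If a further pair from the class is to be judged, the difference at M06-2X/def2-TZVP serves as the estimate at ωB97M-V/def2-TZVP, to within 0.7 kcal/mol eight times out of ten; of the 125 ranked pairs the ranking survives in 117; one reaction energy alone shifts by 3.7 kcal/mol in the median, at least double the 0.3 kcal/mol of a difference; the 0.7 kcal/mol reflects how the differences scatter, not how accurate either level is. Carried over unchanged, this pair's difference would be off by 0.3 kcal/mol, within the 0.7 kcal/mol allowed; and a ranking is possible at M06-2X/def2-TZVP (the propyl member lower) but not at ωB97M-V/def2-TZVP.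

How often such an estimate holds was counted on some computed cases of the class; for further cases it may hold less often.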